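`C1CC1[C:3]([CH:10]=[C:6]=[O:8])=[O:4].FC(F)(F)[CH:2]=[O:9]`

What does a trifluoromethyl group on C2 do to the barrier, compared with hydrogen, when a carbonyl partner adds to this ketene?

Let us start with the drawing, which shows the whole reaction: `C1CC1[C:3]([CH:10]=[C:6]=[O:8])=[O:4].FC(F)(F)[CH:2]=[O:9]>>FC(F)(F)[C@H:2]1[O:4][C:3](C2CC2)=[CH:10][C:6](=[O:8])[O:9]1`. The ketene is `[O:8]=[C:6]=[CH:10][C:3](=[O:4])C1CC1`. C3 carries the cyclopropyl group and O4, and C10 links C3 to C6, the ketene carbon that bears O8. The carbonyl partner is `[O:9]=[CH:2]C(F)(F)F` in the trifluoromethyl member and `[CH2:2]=[O:9]` in the hydrogen member. O4-C2 and C6-O9 are the two bonds that form. The product of the trifluoromethyl member, `[O:8]=[C:6]1[CH:10]=[C:3](C2CC2)[O:4][C@H:2](C(F)(F)F)[O:9]1`, has a six-membered ring. The group that varies sits directly on C2, an atom that gains a bond, and C2 is double-bonded to O9 in the partner.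

From the structures alone, one would expect two effects to pull against each other. The forecaster reasoned that the trifluoromethyl group would make C2 more electrophilic and so favour the O4-C2 bond. The forecaster argued that O9 would have to donate into C6, and that the group would weaken this donation. The forecaster judged this loss to weigh more, because it expected C6-O9 to be the more developed bond at the transition state. The forecaster concluded that the hydrogen member would have the lower barrier, and it guessed a figure for the gap.

The level is ωB97M-V/def2-TZVP//B3LYP-D3(BJ)/def2-SVP in the gas phase and the energies are given in electronic energy, unless something else is named; a barrier is counted from the separated molecules. On the direction of the effect, the blind forecast that the hydrogen member would have the lower barrier does not hold: the barrier in electronic energy above the separated molecules at ωB97M-V/def2-TZVP//B3LYP-D3(BJ)/def2-SVP in the gas phase for the trifluoromethyl member, 1.2 kcal/mol, is lower than that for the hydrogen member, 2.6 kcal/mol. The blind forecast of 2.0 kcal/mol for the gap by which the hydrogen member would lie below the other, both barriers taken in electronic energy above the separated molecules at ωB97M-V/def2-TZVP//B3LYP-D3(BJ)/def2-SVP in the gas phase, came out 3.4 kcal/mol too large. With the group on C2 changed, the barrier in electronic energy above the separated molecules at ωB97M-V/def2-TZVP//B3LYP-D3(BJ)/def2-SVP in the gas phase of the trifluoromethyl member lies 1.4 kcal/mol below that of the hydrogen member.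

Now let us look inside each transition state. The bond orders are of Wiberg's kind, in the IAO basis and the charges are IAO charges, at B3LYP-D3(BJ)/def2-SVP. The transition state is early in both members.

The group stands on C2. The next bond to ask about is O4-C2. O4-C2 at the transition state of the hydrogen member, 2.19 Å, is longer than that bond at the transition state of the trifluoromethyl member, 2.00 Å. Then comes the second forming bond, where C6-O9 at the transition state of the hydrogen member, 2.19 Å, is longer than that bond at the transition state of the trifluoromethyl member, 2.14 Å. Now compare the two bonds within each member. O4-C2 at the transition state of the hydrogen member, 2.19 Å, and C6-O9, 2.19 Å, are about the same, and at the transition state of the hydrogen member, O4-C2 and C6-O9 are about equally far along. For the other member, O4-C2 at the transition state of the trifluoromethyl member, 2.00 Å, is shorter than C6-O9, 2.14 Å. By these lengths, the forecaster's guess that C6-O9 would be the more developed bond does not hold.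

Charges are worth a look too, starting with the two atoms of the carbonyl partner. At the carbon, the charge on C2 at the transition state of the hydrogen member, 0.17 e, is more negative than that at the transition state of the trifluoromethyl member, 0.24 e. At the oxygen, the charge on O9 at the transition state of the hydrogen member, -0.40 e, is more positive than that at the transition state of the trifluoromethyl member, -0.43 e. On the ketene side, the two members are about the same in the charge on O4 and the charge on C6, all at the transition state.

Finally, consider where the step ends. Once the ring is closed, the reaction energy in electronic energy between the separate, relaxed molecules of the two sides at ωB97M-V/def2-TZVP//B3LYP-D3(BJ)/def2-SVP in the gas phase for the hydrogen member, -33.9 kcal/mol, is lower than that for the trifluoromethyl member, -32.3 kcal/mol.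

Does the O4-C2 distance go along with the barrier here?

In this pair the lower barrier in electronic energy above the separated molecules at ωB97M-V/def2-TZVP//B3LYP-D3(BJ)/def2-SVP in the gas phase goes with the shorter O4-C2 distance at the transition state.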